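`C[Si](C)(C)[C@H:9]1[CH:8]=[C:3](C(F)(F)F)[O:7]1>>C[Si](C)(C)/[CH:9]=[CH:8]/[C:3](C(F)(F)F)=[O:7]`

`CO[C@@H:9]1[CH:8]=[C:3](C(F)(F)F)[O:7]1>>CO/[CH:9]=[CH:8]/[C:3](C(F)(F)F)=[O:7]`

As drawn, from left to right, either reaction is a four-electron ring opening of a 2H-oxete.

The single change between the two structures is the group on C9: the trimethylsilyl member carries a trimethylsilyl group there, bound through silicon, and the methoxy member carries a methoxy group, bound through oxygen. Each reactant is a four-membered ring of one oxygen and three carbons, with one carbon-carbon double bond inside the ring and a trifluoromethyl group on a ring carbon. Around the ring, O7 links C3 and C9, and C8 also links C3 and C9; C3 bears the trifluoromethyl group and is doubly bonded to C8, and C9 bears one hydrogen beside the varied group. C9 is a stereocentre in each reactant as drawn. In both members O7-C9 breaks and the ring opens; no bond forms between atoms that were unbonded. C3-C8 drops to a single bond, while O7-C3 and C8-C9 each rise to a double bond. The varied group sits directly on C9, an atom of the breaking bond, and stays there. Each product is an open-chain trifluoromethyl ketone with its carbonyl carbon at C3, and the varied group and C3 stand trans across C8-C9 as drawn.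

One set of geometries, from B3LYP-D3(BJ)/def2-SVP, serves both levels; the two barriers have one kind of zero: the reactant at its lowest located minimum; every barrier below is an electronic energy in the gas phase; a gap is called only where it is larger than 1.0 kcal/mol. At B3LYP/def2-SVP one finds a barrier of 25.4 kcal/mol for the trimethylsilyl member and of 8.9 kcal/mol for the methoxy member: the methoxy member has the lower one, by 16.5 kcal/mol. At B3LYP-D3(BJ)/def2-SVP the barrier is 25.5 kcal/mol for the trimethylsilyl member and 8.6 kcal/mol for the methoxy member; the gap is 16.9 kcal/mol, and the lower barrier is the methoxy member's. The change from B3LYP/def2-SVP to B3LYP-D3(BJ)/def2-SVP moves the trimethylsilyl member's barrier by +0.1 kcal/mol and the methoxy member's by -0.3 kcal/mol: the gap (the methoxy member's barrier less the trimethylsilyl member's) goes from -16.5 kcal/mol to -16.9 kcal/mol and so moves by 0.4 kcal/mol. Taking the counted pairs of the class together, 368 pairs of 264 reactions, the same change of level moves a barrier by 0.5 kcal/mol in the median and a pair's gap by 0.2 kcal/mol, sizes without sign; eight of ten gaps move by 0.4 kcal/mol or less; where the gap is called at B3LYP/def2-SVP, in 294 pairs, the order holds at B3LYP-D3(BJ)/def2-SVP in 290, turns in none and is too close to call in 4; this pair is among those counted. If a further pair of this class is in question, the gap at B3LYP/def2-SVP stands for the gap at B3LYP-D3(BJ)/def2-SVP, give or take 0.4 kcal/mol in eight cases of ten; against a gap's 0.2 kcal/mol, a barrier's own median move is 0.5 kcal/mol: twice as much or more; these numbers are on the change of level alone, not on how true either level is. Worked on this pair: a move of 0.4 kcal/mol, within the 0.4 kcal/mol that eight of ten keep; the order of the two holds, with the methoxy member the lower at B3LYP/def2-SVP as at B3LYP-D3(BJ)/def2-SVP.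

How often such an estimate holds was counted on some computed cases of the class; for further cases it may hold less often.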